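Look at the drawing before anything else. The reactant is `C=[N:9][O:7][N:5]=[C:1](C)C`. O7 sits between two nitrogen atoms, N5 and N9. N5 is doubly bonded to C1, and C1 carries two methyl groups. N9 is doubly bonded to an unsubstituted methylene carbon. The product is `C=[N:9][N+:5]([O-:7])=[C:1](C)C`. There O7 is bonded to N5 alone and is drawn with a negative formal charge, while N5 is drawn with a positive one.

Which bonds have to change? Only two as drawn. N5-N9 forms, and O7-N9 breaks. O7 is bonded to N5 on both sides, so the three reacting atoms N5, O7 and N9 make a ring of three at the saddle point.

What would you guess from the structures alone? A forecaster who saw no number tried exactly this. The forecaster pictured N9 bridging the oxygen and the nitrogen in a triangle. It reasoned that the two methyl groups on C1 should make N5 a good partner for N9, and that the small methylene group on N9 should leave the bridged shape unimpeded. The forecaster thought the nitrogen-oxygen bond weak, so it expected this bond to be clearly stretched at the saddle point. The forecaster argued that the nitrogen-nitrogen contact would still be long there, since it should tighten only once the triangle collapses. The forecaster judged that the breaking bond would be further along in bond order than the forming one. For the height of the barrier, the forecaster reasoned that a weak bond would be traded for a stabilised unit, and that this driving force should keep the cost of the three-membered shift within reach.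

Now the saddle point itself. How long are the two bonds there? The calculation gives 1.78 Å for N5-N9 and 1.86 Å for O7-N9 at the transition state. On the forming bond: the forecast of 1.90 Å for N5-N9 is 0.12 Å longer than the calculated value and counts as a hit. On the breaking bond: the forecast of 1.72 Å for O7-N9 is 0.14 Å shorter than the calculated value and counts as a hit.

How far has each bond come? A word on the yardstick: bond orders are Wiberg bond orders in the IAO basis and charges are IAO charges, at B3LYP-D3(BJ)/def2-SVP on the data set's geometries. The calculation gives an N5-N9 bond order of 0.51 at the transition state and an O7-N9 bond order of 0.45. As shares of the whole change: N5-N9 has made 53% of its change in bond order, and O7-N9 has made 62% of its change in bond order. On the two changing bonds: the blind forecast that O7-N9 would be further along than N5-N9 at the transition state has the numbers leaning in its favour: they put O7-N9 ahead, though not by enough on every measure for a firm call. The calculation also gives a synchronicity of 0.92 at the transition state. Where does the saddle point stand between the two sides? The transition state is central.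

And the double bond next to the triangle? It is drawn double on both sides, and the calculation gives a C1-N5 bond order of 1.70 at the transition state. Where does the charge sit in the triangle? The calculation puts a charge of -0.40 e on O7, beside a charge of 0.06 e on N5 and a charge of 0.02 e on N9.

Only now do you ask about energy. A convention for that: what follows is electronic energy at B3LYP-D3/TZVP in the gas phase wherever nothing else is named, with each barrier counted from the reactant as the data set optimised it on its own. The RGD1 data set reports no path followed from this saddle point at a DFT level; it assigned the saddle point to this reaction with a trained classifier; the energies, at B3LYP-D3/TZVP, are the set's own, and the bond orders and charges are ours, at B3LYP-D3(BJ)/def2-SVP on the set's geometries. How high is the climb? The calculation gives a 68.8 kcal/mol barrier in electronic energy at B3LYP-D3/TZVP in the gas phase (above the reactant as the data set optimised it on its own). On the barrier: the blind forecast of 32.0 kcal/mol for the barrier in electronic energy at B3LYP-D3/TZVP in the gas phase (above the reactant as the data set optimised it on its own) lies 36.8 kcal/mol under the calculated value. How do the two sides compare? The calculation gives a reaction energy of -10.2 kcal/mol in electronic energy at B3LYP-D3/TZVP in the gas phase (between the molecules of the two sides, each as the data set optimised it on its own). And the way back? For the back reaction the calculation gives a reverse barrier of 79.0 kcal/mol in electronic energy at B3LYP-D3/TZVP in the gas phase (above the product as the data set optimised it on its own).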